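The step as drawn is `CC[N+:3](=[CH2:6])[C-:5](C#N)[C:4](CC(=O)OC)=[O:1]>>CC[N:3]1[CH2:6][O:1][C:4](CC(=O)OC)=[C:5]1C#N`. The step drawn here, read from left to right, is a ring closure of an acyl azomethine ylide to a 4-oxazoline.

N3 carries an ethyl group and a formal positive charge, and it is double-bonded to the methylene carbon C6. C5, its other neighbour in the reacting chain, carries a cyano group and the formal negative charge. C5 is also bonded to the carbonyl carbon C4, which bears a methylene group leading to a methyl ester. O1 is the carbonyl oxygen on C4. Read along the atoms, the open chain runs C6, N3, C5, C4, O1, with C6 and O1 at its two ends. The C6-O1 bond forms between those ends. N3-C6 drops to a single bond, C4-O1 drops to a single bond, and C5-C4 rises to a double bond. The product `CC[N:3]1[CH2:6][O:1][C:4](CC(=O)OC)=[C:5]1C#N` is a neutral five-membered ring with one nitrogen, one oxygen and three carbons. C6 now bears O1 and N3, and C4 now bears the ring oxygen O1 and a double bond to C5.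

Counted from the reactant at its lowest located minimum: electronic energies, gas phase, geometries from B3LYP-D3(BJ)/def2-SVP throughout. The barrier of this step: 8.4 kcal/mol at B3LYP-D3(BJ)/def2-SVP; 7.5 kcal/mol at ωB97M-V/def2-TZVP; the move, -0.9 kcal/mol. The median move among 55 steps of its class computed alike is -2.0 kcal/mol; eight of ten of those steps lie between -2.6 kcal/mol and -0.7 kcal/mol: this step lies inside that span. The ωB97M-V/def2-TZVP barrier of a next step computed alike is estimated from its B3LYP-D3(BJ)/def2-SVP barrier by adding the class's median, and 1.3 kcal/mol is the allowance: in the class itself that held for eight of ten or more of the steps. Left as it stands, this step's 8.4 kcal/mol at B3LYP-D3(BJ)/def2-SVP lies 0.9 kcal/mol from its barrier at ωB97M-V/def2-TZVP; with the median added the sum reads 6.4 kcal/mol and misses by 1.1 kcal/mol: within the allowance; on this step the median added makes the miss larger, not smaller. The 55 steps counted do not include this step.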